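Trust nothing that is not drawn. At the reactant end of the path there are two separate molecules, `CC(C)=[S+][O-]` and `CC#Cc1ccccc1F`, and every claim has to start from their atoms. Drawn with labels on the reacting atoms, the step is `C[C:6](C)=[S+:3][O-:1].C[C:8]#[C:7]c1ccccc1F>>C[C:6]1(C)[S:3][O:1][C:7](c2ccccc2F)=[C:8]1C`. The step drawn here, read from left to right, is a 1,3-dipolar cycloaddition of a sulfine (a thiocarbonyl oxide) to an alkyne.

Now read the drawing atom by atom. C6 carries two methyl groups and is drawn double to S3. S3 bears a formal positive charge and is bonded to O1, which bears a formal negative charge. In the alkyne, C7 and C8 are joined by a triple bond; C7 carries the fluorinated benzene ring, and C8 carries a methyl group. On the right of the arrow, C6, S3, O1, C7 and C8 make up a ring of five atoms. Two new bonds close that ring: C6-C8 and O1-C7. Read the labels with care: the methyl-bearing C8 goes to C6, and the ring-bearing C7 goes to O1. C6-S3 is drawn double on the left and single on the right, and C8-C7 is drawn triple on the left and double on the right. The formal charges on S3 and O1 are gone from the drawn product.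

Any number needs its terms pinned down. The level is B3LYP-D3(BJ)/def2-SVP in the gas phase and the energies are given in electronic energy, unless something else is named; a barrier is counted from the complex of the two partners. Also, by bond order is meant the Wiberg bond order in the IAO basis.

Take the atoms of the two new bonds: how far apart are C6 and C8, and O1 and C7, at the point nearest the reactant end? At 3% of the stretch of the path in which the bonds change the electronic energy at B3LYP-D3(BJ)/def2-SVP in the gas phase is 17.4 kcal/mol above the complex of the two partners, with C6-C8 at 2.62 Å (bond order 0.07), O1-C7 at 2.57 Å (0.05).

A sceptic wants the summit located, not assumed. Where does the transition state lie? The transition state comes at 35% of the stretch of the path in which the bonds change. Is that placement early or late by a fair measure? Judged by how far the bond changes have come, the transition state is early. And how high does it stand? The calculation gives a barrier in electronic energy above the complex of the two partners at B3LYP-D3(BJ)/def2-SVP in the gas phase that comes to 26.1 kcal/mol, next to a barrier in electronic energy above the complex of the two partners at ωB97M-V/def2-TZVP//B3LYP-D3(BJ)/def2-SVP in the gas phase that comes to 33.3 kcal/mol.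

Two new bonds share one path, and that alone settles nothing about their timing. Do C6-C8 and O1-C7 change together or one after the other? Along the path C6-C8 changes before O1-C7. C6-C8 is half changed at 42% of the stretch of the path in which the bonds change, and O1-C7 is half changed at 61% of that stretch. The path runs in one stage.

One more check goes to C6 and C8, and to O1 and C7: what distances do they show beyond the summit? At 51% of the stretch of the path in which the bonds change the electronic energy at B3LYP-D3(BJ)/def2-SVP in the gas phase is 21.8 kcal/mol above the complex of the two partners, with C6-C8 at 1.93 Å (bond order 0.65), O1-C7 at 2.13 Å (0.40). The point at 51% of that stretch is not the path's end: its energy stands 64.8 kcal/mol above the minimum at the product end of the path. For the step the calculation finds a -43.0 kcal/mol reaction energy in electronic energy between the minima at the two ends of the path at B3LYP-D3(BJ)/def2-SVP in the gas phase. A basis as small as def2-SVP describes oxidised sulfur poorly. With the geometries unchanged, a better level, ωB97M-V/def2-TZVP, gives this step a reaction energy of -36.9 kcal/mol.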